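On seeing `[N:2](/c1ccc(F)cc1)=[CH:6]/c1c(nc(nc1OCC1CCCCC1)N)N.[N:10]1([C:11]2=[CH:4]COCC2)CCC[C@H]1[C:7]([OH:8])=O>>Nc1nc(c(c(n1)OCC1CCCCC1)[C@@H:6]([C@H:4]1/[C:11](=[N+:10]2\CCC[C@H]2[C:7]([O-:8])=O)CCOC1)[NH:2]c1ccc(cc1)F)N`, the forecaster thought that C4 should attack C6 as the acid of the proline ring gave H8 to N2. As drawn, the step is an addition of a proline enamine to an imine.

Some things can be read straight from the drawing. The substrate is a pyrimidine with two amino groups and an alkoxy group, and its imine carbon is C6. The enamine carries a six-membered ring with one oxygen atom. Its double bond joins C4 and C11, and N10 is the proline nitrogen. The bonds C6-C4 and N2-H8 form, and H8-O8 breaks. In the product, C11-C4 and C6-N2 have dropped to single bonds and N10-C11 has risen to a double bond. The product bears a formal positive charge on N10 and a formal negative charge on O8.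

The forecaster pictured a single concerted but asynchronous event with a cyclic arrangement of atoms. It reasoned that a separated iminium carboxylate would be poorly stabilized. It argued that such charge could be tolerated only if the proton transfer were well advanced. The forecaster expected the proton to have moved largely from O8 to N2 in the transition structure, though not entirely. It thought that N2 would be fairly basic, and that the fluorophenyl group would take a little from that basicity. The N2-H8 distance was therefore expected to come close to that of a finished bond.

For the carbon-carbon bond, the forecaster turned to the pyrimidine. It reasoned that the ring's amino and alkoxy groups would donate into the imine and reduce its electrophilicity. It judged that the substituents beside C6 and the trisubstituted double bond at C4 would add to this effect. The forecaster concluded that the carbon-carbon approach should be later and the barrier somewhat higher than with simple aryl imines. It expected the activation by the acid to offset part of this. It assumed that a strong attraction between the acid and N2 would stabilize the partners before reaction, and that this would raise the barrier.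

The source of both energies and geometries is the neural network potential OrbMol v2. Barriers start from the two partners' complex, in gas-phase electronic energy, if nothing else is said.

Consider the proton. The acid shows H8-O8 measuring 1.00 Å at the reactant end. The product shows N2-H8 measuring 1.03 Å at the end of the path. The structure between them has an H8-O8 distance of 1.60 Å at the saddle and N2-H8 at 1.06 Å in the transition structure. The guess of 1.15 Å for N2-H8 proved 0.09 Å too long.

Next comes the new carbon-carbon bond, where the product has a C6-C4 separation of 1.56 Å at the path's end. Its counterpart is C6-C4 at 2.14 Å in the transition structure. The forecast of 2.10 Å for C6-C4 came out 0.04 Å too short.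

The bond orders add detail to this picture. GFN2-xTB supplied the Wiberg bond orders. The three bonds that form or break carry a C6-C4 bond order of 0.36 at the saddle, an N2-H8 bond order of 0.78 and an H8-O8 bond order of 0.11. The enamine unit shows a C11-C4 bond order of 1.36 and an N10-C11 bond order of 1.38. The imine and the acid group show a C6-N2 bond order of 1.33 and an O8-C7 bond order of 1.43.

Now the energies. The step comes with a 1.2 kcal/mol reaction energy between the two end minima. The calculation puts its height at a barrier of 14.6 kcal/mol. The blind forecast of 16.0 kcal/mol for the barrier ended up 1.4 kcal/mol too high. The path was followed from one starting conformer. The potential approximates ωB97M-V with def2-TZVPD. The energy of the saddle point was lowered by three tenths of a kcal/mol, to agree with DFT on related steps.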